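Read the left side of `CC(=O)O[C@@H:4]1[O:2][CH:6]=[C:9]1C>>CC(=O)O/[CH:4]=[C:9](\C)[CH:6]=[O:2]` for its groups: C4 carries an acetate group, bound through its ester oxygen, and one hydrogen; C9, next to C4, carries a methyl group; C6 carries one hydrogen. The step drawn here, read from left to right, is a four-electron ring opening of a 2H-oxete. The reactant `CC(=O)O[C@@H:4]1[O:2][CH:6]=[C:9]1C` has a four-membered ring made of C4, O2, C6 and C9, in which O2 has single bonds to C4 and C6. C6-C9 is the ring's one double bond, and C9 is also singly bonded to C4. C4 is the ring's one saturated carbon: it holds two oxygens, O2 and the ester oxygen of the acetate group, and it is a stereocentre, drawn with one definite configuration. The methyl group is attached at C9, the atom between C4 and C6. Reactant and product hold the same atoms. Four bonds change, all of them among the ring atoms. O2-C4 breaks, and it is the one bond in the ring that goes away altogether. C6-C9 drops to a single bond. O2-C6 rises to a double bond, and C9-C4 rises to a double bond. No bond forms between atoms that were unbonded in the reactant, and the bonds inside the acetate group and to the methyl group stay as drawn. The product `CC(=O)O/[CH:4]=[C:9](\C)[CH:6]=[O:2]` is an open chain with no ring: C6 now bears a hydrogen and the double bond to O2 as an aldehyde group, and C4 bears the acetate group and a hydrogen on a new double bond to C9, which keeps its methyl group. B3LYP-D3(BJ)/def2-SVP for energies, geometries and harmonic frequencies alike, an ideal gas at 298.15 K and 1 atm; in this class one molecule passes through the saddle point, and barriers count from the reactant at its lowest located minimum. Added here are the changes in zero-point energy and thermal enthalpy and the entropy term, which is minus the temperature times the change in entropy. This reaction's barrier: 18.0 kcal/mol in electronic energy, 16.7 kcal/mol in free energy; the correction is -1.3 kcal/mol. 212 reactions counted for the class: a median correction of -1.9 kcal/mol, four in five between -2.6 kcal/mol and -1.0 kcal/mol; here it lies inside that range. For a further reaction of the class: its electronic barrier less 1.9 kcal/mol, margin 0.9 kcal/mol: enough in at least four of five counted reactions. Here: 18.0 kcal/mol less 1.9 kcal/mol leaves 16.1 kcal/mol, against 16.7 kcal/mol computed: 0.6 kcal/mol apart, inside the margin.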